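As drawn, `C/[C:4](CC#N)=[S+:9]\[O-:5]` carries two carbon groups on C4: a methyl group and a cyanomethyl group, a methylene unit that ends in a cyano group. C4 is double-bonded to S9, and S9, with the formal positive charge, carries O5, with the formal negative charge. Across that double bond, the methyl group stands cis to O5 and the cyanomethyl group trans to it. The second reactant, `c1coc([C:7]#[CH:3])n1`, is a terminal alkyne whose triple bond joins C7 to C3. C3 bears a hydrogen. C7 bears an oxazole ring, attached through the ring carbon that lies between the ring nitrogen and the ring oxygen.

The whole change is written `C/[C:4](CC#N)=[S+:9]\[O-:5].c1coc([C:7]#[CH:3])n1>>C[C@:4]1(CC#N)[S:9][O:5][CH:3]=[C:7]1c1ncco1`. Two bonds form in the same step: C4-C7 joins the substituted carbon of the triple bond to the carbon of the first reactant, and O5-C3 joins that reactant's oxygen to the hydrogen-bearing carbon. C4-S9 drops to a single bond, and C7-C3 drops from a triple to a double bond. S9 and O5 are joined by a bond drawn single on both sides, and no bond breaks as drawn.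

The product, `C[C@:4]1(CC#N)[S:9][O:5][CH:3]=[C:7]1c1ncco1`, is a five-membered ring that runs from C4 through S9, O5, C3 and C7 back to C4. C4 is a stereocentre as drawn, with four single bonds, and it retains the methyl group and the cyanomethyl group. S9 and O5 carry no formal charge in the ring. C3 retains its hydrogen and is bonded to O5, while C7 retains the oxazole ring and is bonded to C4. The oxazole ring and the cyano group are drawn unchanged.

This reaction's class has a card, which rests on 33 reactions of our own computing; each is, as drawn, a 1,3-dipolar cycloaddition of a sulfine (a thiocarbonyl oxide) to an alkyne, and has a path that joins its two ends; all of them are computed here along the path that bonds the substituted carbon of the alkyne to the carbon end of the dipole, and vary in the group trans to the oxygen on the thiocarbonyl S-oxide's methyl-bearing carbon and in the group on the triple bond. The level is ωB97M-V/def2-TZVP//B3LYP-D3(BJ)/def2-SVP in the gas phase, the energies are electronic, and a barrier counts from the separated molecules. The card's barriers have a median of 19.5 kcal/mol; eight of ten lie between 17.0 kcal/mol and 23.7 kcal/mol. With each member left out in turn, the median of the others misses its barrier by 1.9 kcal/mol on the mean and comes within two kcal/mol for 64% of them. This reaction's own estimate, made without it, is 19.5 kcal/mol. Computed for this reaction itself, the barrier is 19.7 kcal/mol. Among the card's barriers this one lies inside the span that holds eight of ten. The estimate came out 0.2 kcal/mol too low, a miss smaller than the card's mean error of 1.9 kcal/mol. At the saddle point, C4-C7 measures 2.32 Å to 2.54 Å in eight of ten of the card's reactions, 2.41 Å by the card's estimate and 2.43 Å in the calculation; O5-C3 measures 1.90 Å to 2.04 Å in eight of ten of the card's reactions, 1.98 Å by the card's estimate and 1.97 Å in the calculation. The saddle point is early, judged by how far the bond changes have come.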